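What barrier, what lengths of the two carbon-hydrogen bonds at the transition state and what position of that transition state along the path belong to the step `C[CH:5](N)[NH:3][CH:9](C)[CH:2](O)O>>C/[C:5](N)=[NH+:3]\[CH-:9]C.O[CH2:2]O`?

The forecaster could see the structures, the bonds that change, the level and the medium; it could see no number of the calculation. The reactant `C[CH:5](N)[NH:3][CH:9](C)[CH:2](O)O` is an open chain that bears no formal charge. C5 carries a methyl group, an amino group, H5 and N3. N3 links C5 to C9, and C9 carries a methyl group and C2. C2 carries two hydroxyl groups. The drawn products are `C[CH-:9]/[NH+:3]=[C:5](\C)N` and `O[CH2:2]O`. C2-H5 forms, C5-H5 breaks and C2-C9 breaks. H5 thus moves from C5 to C2, and C2 leaves with its two hydroxyl groups. The first product is drawn with a positive formal charge on N3 and a negative formal charge on C9.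

The forecaster reasoned that H5 would pass as a hydride from C5 to C2 while the bond from C2 to C9 gave way. The forecaster pictured C2 as a saturated carbon undergoing a displacement, and it thought substitution by hydride at such a carbon intrinsically difficult. The separated charges of the products were expected to be poorly stabilized. The amino group on C5 was thought to help by spreading the positive charge over two nitrogens. The forecaster reasoned that the hydroxyl groups on C2 would ease the uptake of hydride, but that they would also weaken the driving force. It concluded that the step should be strongly endothermic, and that the barrier would have to pay for these difficulties. With the products expected to lie far above the reactant, the transition state should resemble them. There C2-C9 should be largely broken, the new C2-H5 bond should be well on its way, and C5-H5 should be considerably stretched. The forecaster inferred that H5 would stand closer to C2 than to C5, at a late position along the path.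

Turning to the energies, the level is ωB97M-V/def2-TZVP//B3LYP-D3(BJ)/def2-SVP in the gas phase and the energies are given in electronic energy, unless something else is named; a barrier is counted from the minimum at the reactant end of the path. On the geometries optimised at B3LYP-D3(BJ)/def2-SVP, the saddle point's and those of the minima on both sides, the barrier in electronic energy above the minimum at the reactant end of the path in the gas phase comes to 89.2 kcal/mol at B3LYP-D3(BJ)/def2-SVP, 94.0 kcal/mol at M06-2X/def2-TZVP and 94.5 kcal/mol at ωB97M-V/def2-TZVP. The blind forecast of 62.0 kcal/mol for the barrier in electronic energy above the minimum at the reactant end of the path at ωB97M-V/def2-TZVP//B3LYP-D3(BJ)/def2-SVP in the gas phase was 32.5 kcal/mol too low. The step carries a 54.2 kcal/mol reaction energy in electronic energy between the minima at the two ends of the path at ωB97M-V/def2-TZVP//B3LYP-D3(BJ)/def2-SVP in the gas phase, and the path has a single stage.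

Next come the two bonds to H5. The reactant holds C5-H5 at 1.10 Å at the reactant end of the path. The optimised saddle point has C5-H5 at 1.36 Å at the transition state. The forecast of 1.45 Å for C5-H5 was 0.09 Å too long, which counts as a hit. On the side of C2, the path closes with C2-H5 at 1.11 Å at the product end of the path. The computed saddle point holds C2-H5 at 1.42 Å at the transition state. The forecast of 1.35 Å for C2-H5 was 0.07 Å too short, which counts as a hit. The guess that H5 would stand closer to C2 than to C5 does not hold, however: at the transition state it is slightly closer to C5. The carbon-carbon bond completes the set of lengths, with C2-C9 at 1.55 Å at the reactant end of the path and C2-C9 at 2.54 Å at the transition state.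

How far have the bonds come, and where has the charge gone? For both questions, bond orders are Wiberg bond orders in the IAO basis and charges are IAO charges, at B3LYP-D3(BJ)/def2-SVP. The atom C2 carries C2 with a charge of 0.27 e at the reactant end of the path and C2 with a charge of 0.08 e at the transition state. The migrating atom H5 carries H5 with a charge of 0.13 e at the reactant end of the path and H5 with a charge of 0.11 e at the transition state. The atom C5 carries C5 with a charge of 0.11 e at the reactant end of the path and C5 with a charge of 0.08 e at the transition state. The atom C9 carries C9 with a charge of -0.01 e at the reactant end of the path and C9 with a charge of -0.06 e at the transition state.

The three bonds on the list stand with C2-H5 with a bond order of 0.45, C5-H5 with a bond order of 0.49 and C2-C9 with a bond order of 0.28. Alongside them the calculation has C9-N3 with a bond order of 1.35. For the two bonds to the migrating atom, C2-H5 has made 48% of its change in bond order, and C5-H5 has made 47% of its change in bond order. For the carbon-carbon bond, C2-C9 has made 71% of its change in bond order, and C2-C9 is further along than C5-H5 at the transition state. On average the three forming and breaking bonds stand at 55% of their change in bond order at the transition state. The blind forecast that the transition state would be late does not hold: this is a central transition state.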